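The acetyl member is `C/[N+:8]([CH2-:6])=[CH:4]\[C:1](C)=O.C[C:5]#[C:2]c1ccoc1>>C[N:8]1[CH2:6][C:2](c2ccoc2)=[C:5](C)[C@H:4]1[C:1](C)=O`. The vinyl member is `C=C/[CH:4]=[N+:8](\C)[CH2-:6].C[C:5]#[C:2]c1ccoc1>>C=C[C@H:4]1[N:8](C)[CH2:6][C:2](c2ccoc2)=[C:5]1C`.

As drawn, from left to right, either reaction is a 1,3-dipolar cycloaddition of an azomethine ylide to an alkyne.

One thing changes between the two drawings: the group on C4 of the ylide is an acetyl group in the acetyl member and a vinyl group in the vinyl member. Everything else is shared. The ylide is a three-atom chain, C4, N8 and C6, with a methyl group on N8. N8 carries the plus charge, C6 is a methylene end carrying the minus charge, and C4 bears one hydrogen beside the changed group. The alkyne is the same in both: a methyl group on C5, a furan ring on C2, and a triple bond between those two carbons. Two bonds form, C4-C5 and C6-C2, and none is drawn as breaking. The triple bond C5-C2 ends up a double bond, and the carbon-nitrogen double bond of the ylide ends up a single bond, with both formal charges gone. The changed group sits directly on C4, an atom that takes on a new bond. In the acetyl member C1, the carbonyl carbon, is joined to C4; in the vinyl member the carbon-carbon double bond is joined to C4 through one of its carbons. Each product is a ring of five atoms, N8, C6, C2, C5 and C4, with the double bond C5-C2 in the ring, the furan on C2, methyl groups on C5 and N8, and the acetyl or vinyl group on the stereocentre C4.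

Two barriers that lie 1.0 kcal/mol or less apart count as too close to call; either member's barrier starts from the separated molecules; each structure is the one optimised at B3LYP-D3(BJ)/def2-SVP, whatever the level of its energy; the kind of energy and the medium stay the same throughout: electronic energy, in the gas phase.

At M06-2X/def2-TZVP, the acetyl member has a barrier of 8.2 kcal/mol and the vinyl member one of 3.4 kcal/mol: the vinyl member has the lower barrier, by 4.8 kcal/mol.

The barriers at ωB97M-V/def2-TZVP are 7.0 kcal/mol for the acetyl member and 2.3 kcal/mol for the vinyl member; the gap is 4.7 kcal/mol, and the lower barrier is the vinyl member's.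

With the change of level the acetyl member's barrier moves by -1.2 kcal/mol and the vinyl member's by -1.1 kcal/mol; with its sign, as the vinyl member's barrier less the acetyl member's, the gap reads -4.8 kcal/mol and then -4.7 kcal/mol: a move of 0.1 kcal/mol.

Among 178 counted pairs that 177 reactions of the class form, the sizes of the moves have these medians: 0.8 kcal/mol for a barrier, 0.2 kcal/mol for a gap; for eight of ten gaps the move is 0.3 kcal/mol or less; 111 of the pairs have a gap that is called at M06-2X/def2-TZVP: at ωB97M-V/def2-TZVP the order is kept in 104 of these, turned round in none and too close to call in 7; this pair is among those counted.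

When a further pair of the class is taken up, the gap at M06-2X/def2-TZVP stands for the gap at ωB97M-V/def2-TZVP, give or take 0.3 kcal/mol in eight cases of ten; the barriers themselves move at least twice as far: 0.8 kcal/mol in the median against 0.2 kcal/mol; these numbers are on the change of level alone, not on how true either level is.

With 0.1 kcal/mol, the move of this pair's gap lies within the allowance of 0.3 kcal/mol; and the order stands: the lower barrier is the vinyl member's at M06-2X/def2-TZVP and at ωB97M-V/def2-TZVP.

How often such an estimate holds was counted on some computed cases of the class; for further cases it may hold less often.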